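In this nitrile oxide cycloaddition, the structures as drawn carry much of the argument. In `CC(C)[C:1]#[N+:6][O-:5]`, an isopropyl group stands on C1, C1 is triple-bonded to N6, and N6 is bonded to O5; N6 bears a formal positive charge and O5 a formal negative one. In `CC/[CH:7]=[CH:8]/C=O`, C7 and C8 are joined by a double bond, with an ethyl group on C7 and a formyl group on C8. The product, `CC[C@H:7]1[C:1](C(C)C)=[N:6][O:5][C@@H:8]1C=O`, contains a five-membered ring. Its members are C1, N6, O5, C8 and C7, and all three groups remain on the carbons that held them: isopropyl on C1, ethyl on C7 and formyl on C8.

Two bonds form, C1-C7 and O5-C8. The first joins the carbon bearing the isopropyl group to the carbon bearing the ethyl group, and the second joins the oxygen to the carbon bearing the formyl group. In the same step, C1-N6 drops to a double bond and C7-C8 drops to a single bond.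

The drawings leave several matters open. Where along the path does the transition state lie, and how high is it? How many stages does the path have? And do the two new bonds change together or one after the other?

Two conventions apply to the discussion that follows. Throughout, bond orders are Wiberg bond orders in the IAO basis and charges are IAO charges. Likewise, unless something else is named, an energy here is an electronic energy at B3LYP-D3(BJ)/def2-SVP in the gas phase, and a barrier is counted from the complex of the two partners.

Near the reactant end of the path, the atoms to look at are the two pairs that become bonded, C1 with C7 and O5 with C8: at 2% of the stretch of the path in which the bonds change the electronic energy at B3LYP-D3(BJ)/def2-SVP in the gas phase is 7.5 kcal/mol above the complex of the two partners, with C1-C7 at 2.50 Å (bond order 0.07), O5-C8 at 2.67 Å (0.04).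

The next place to examine is the saddle point. In the calculation, the transition state lies at 33% of the stretch of the path in which the bonds change, and there the reacting atoms form a ring of five atoms, with the formyl group s-cis to the reacting C7-C8 double bond. Judged by how far the bond changes have come, the transition state is early. The climb to this saddle point comes out as a 13.1 kcal/mol barrier in electronic energy above the complex of the two partners at B3LYP-D3(BJ)/def2-SVP in the gas phase. Beside it stands a 16.5 kcal/mol barrier in electronic energy above the complex of the two partners at ωB97M-V/def2-TZVP//B3LYP-D3(BJ)/def2-SVP in the gas phase.

Is the path divided by any intermediate? The path has a single stage.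

That leaves the sequence of the two new bonds. As computed, along the path C1-C7 changes before O5-C8. Placed on the path, C1-C7 reaches half of its change at 41% of the stretch of the path in which the bonds change, while O5-C8 reaches half of its change at 62% of that stretch.

The last place to look is the product end of the path, where the same two pairs of atoms belong to the new ring: at 99% of the stretch of the path in which the bonds change the electronic energy at B3LYP-D3(BJ)/def2-SVP in the gas phase is 24.1 kcal/mol below the complex of the two partners, with C1-C7 at 1.54 Å (bond order 0.96), O5-C8 at 1.56 Å (0.85).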